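`c1n[cH:1][n:7][n:4]1[CH3:3]` is the starting structure of the first reaction. `[H]/N=[CH:10]\[C:8](=C)[C:12](N)=[C:13](N)N` is the starting structure of the second reaction. In full, the first reaction runs `c1n[cH:1][n:7][n:4]1[CH3:3]>>c1n[cH:1][nH:7][n+:4]1[CH2-:3]`. In full, the second reaction runs `[H]/N=[CH:10]\[C:8](=C)[C:12](N)=[C:13](N)N>>[H]/N=[CH:10]\[C:13](N)(N)[C:12](N)=[C:8]=C`.

The first reaction begins with a five-membered ring of two carbons and three nitrogens. N4 carries the methyl group, whose carbon is C3 and one of whose hydrogens is H3. One neighbour of N4 in the ring is N7, another ring nitrogen, and N7 stands next to C1, a ring carbon that bears one hydrogen. Beyond C1 comes the remaining ring nitrogen, which has no label, and beyond that the other ring carbon, also with one hydrogen, which closes the ring back onto N4. N7 and the unlabelled nitrogen carry no hydrogen in the starting structure, and nothing in the drawing bears a formal charge.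

What changes there is the place of one hydrogen. C3-H3 breaks and N7-H3 forms, so H3 leaves the methyl carbon and ends on the ring nitrogen N7. C3 and N7 are not bonded to each other: N4 stands between them, joined to both, so H3 travels across N4 from one of its neighbours to another. The end structure keeps all the atoms of the start. C3 is left with two hydrogens and a formal minus charge, N4 has a formal plus charge, and N7 bears a hydrogen that it did not bear at the start. The drawing thus holds two opposite charges on neighbouring atoms where the start had none, and a new bond to hydrogen on nitrogen in place of one on carbon.

The second reaction begins with an open chain and no ring at all. C8 is the branching point: it carries a methylene end through a double bond, the imine carbon C10 through a single bond, and C12 through another single bond. C10 bears one hydrogen and a double bond to an imine nitrogen, which carries a hydrogen of its own. C12 bears an amino group and a double bond to C13, and C13 bears two amino groups. The molecule so holds three amino groups, all on the two carbons C12 and C13, and nothing in it bears a formal charge.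

Here the part that moves is the whole imine unit, C10 with its nitrogen and its two hydrogens. C8-C10 breaks and C13-C10 forms, so the imine carbon leaves C8 and ends on C13. C8 and C13 are not bonded to each other either: C12 stands between them, joined to both, so the imine unit travels across C12. The saddle point has C8, C10, C12 and C13 in a ring of four atoms. Two other bonds change order. C12-C13 drops to a single bond, and C12-C8 rises to a double bond. C13 now carries four single bonds, to C10, to C12 and to its two amino groups. C8 ends with two double bonds, one to C12 and one to the methylene end, so the end structure has two double bonds in a row at the tip of the chain. The imine unit and all three amino groups are still there, and no atom has come or gone.

Read side by side, the two drawings share a shape of change. In each, one bond forms and one breaks, and the moving part goes from one atom to the atom beyond its neighbour, across a middle atom bonded to both ends. Each end structure is an isomer of its start, built from the same atoms.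

The two drawings also part in plain ways. The travelling part is a single hydrogen in the first reaction and a carbon with its imine nitrogen in the second. The bond that breaks in the first reaction joins carbon to hydrogen and the one that forms joins nitrogen to hydrogen, while in the second reaction both join carbon to carbon. The first structure is a ring and ends as a ring; the second is a chain and ends as a chain. The first reaction ends with two formal charges, the second with none. The second reaction also shifts a double bond along the chain, from the two carbons with amino groups to the carbon that gave up the imine unit.

Across the two drawings, one or more of the bonds that form or break in the first reaction end at a hydrogen atom, in the second reaction none does; both start from one molecule and end as one; the two are paired because their electronic barriers lie within 5.0 kcal/mol, their heavy atoms within three, they share no molecule and are not of one class.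

The hydrogens can be counted straight off the starting structures. The ring with its methyl group has three on the methyl carbon and one on each ring carbon. The open chain has two on the methylene end, one on the imine carbon, one on the imine nitrogen and two on each of the three amino groups.

The level is ωB97M-V/def2-TZVP on geometries from B3LYP-D3(BJ)/def2-SVP in the gas phase throughout; each barrier is counted from the minimum at the reactant end of the path. Zero-point and thermal terms come from a frequency calculation at B3LYP-D3(BJ)/def2-SVP, at 298.15 K.

The first reaction's barrier in kcal/mol: electronic energy 74.5; with zero-point energy 70.6; enthalpy 70.4; free energy (harmonic, 1 atm) 70.8; free energy (low modes after Grimme, 1 M) 70.8.

The second reaction's barrier in kcal/mol: electronic energy 73.7; with zero-point energy 71.0; enthalpy 70.7; free energy (harmonic, 1 atm) 71.5; free energy (low modes after Grimme, 1 M) 71.4.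

A move of the standard state from 1 atm to 1 M changes neither free-energy barrier: one species goes in and one saddle point comes out in each reaction. What is left of the last step once the standard state is set aside, about -0.1 in the first reaction and about -0.1 kcal/mol in the second, is the low modes' treatment after Grimme.

The two barriers lie within 1.0 kcal/mol of each other at both ends of the series, in electronic energy and in free energy (low modes after Grimme, 1 M). Step by step, the first reaction's barrier less the second's changes by -1.2 with zero-point energy, by +0.1 on the way to enthalpy, by -0.4 on the way to free energy and by +0.1 kcal/mol in the last step: together -1.4 kcal/mol, from +0.8 kcal/mol in electronic energy to -0.6 kcal/mol in free energy (low modes after Grimme, 1 M); a plus raises the first reaction's barrier against the second's. The largest of the four parts is that of zero-point energy; in 74 of every 100 pairs of this kind (a hydrogen at the changing bonds in one reaction alone; both from one molecule to one) drawn as this one is, computed alike, in which one step leads at all, the same step leads. With zero-point energy the first reaction's barrier changes by -3.9 and the second reaction's by -2.7 kcal/mol: the lower step, by 1.2 kcal/mol, is the first reaction's.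

C3-H3 sits in the methyl group on N4, outside the five-membered ring as drawn. The first reaction has five modes above 2,500 cm-1 in the reactant and four at the saddle point; the second has ten and ten; in both the first count equals the number of bonds to hydrogen atoms; C3-H3, the one bond to hydrogen that breaks in the first reaction, stands beside one such mode that is missing at its saddle point; the second reaction has no bond to hydrogen that breaks and keeps every such mode.

Sorted into stretches of the bonds to hydrogen and everything else, of the two zero-point steps the modes above 2,500 cm-1 give -4.5 in the first reaction and -0.6 kcal/mol in the second, 3.9 kcal/mol apart, the lower in the first reaction; all other modes together give +0.6 in the first and -2.1 kcal/mol in the second.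

With the five-membered ring and the open chain next to each other again, in this pair, as in 79 of 100 of its kind, the lower zero-point step is that of the reaction with a hydrogen among the atoms whose bonds form or break; here every pair of the kind is counted, whichever step leads, and only the two zero-point steps are compared. Stretches of bonds to hydrogen make up the modes above 2,500 cm-1; the first reaction's saddle point has one such stretch fewer than the reactant, that of the bond to hydrogen that breaks, and that stretch's zero-point energy comes off the barrier; the modes above 2,500 cm-1 put 3.9 kcal/mol between the two zero-point steps, and all other modes together take back 2.7 kcal/mol of it.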